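`COCc1cccc([C:7]#[N+:5][S-:4])c1.[CH:9]#[CH:3]`

Which bonds between C7, C9, S4 and C3 have to be made, and which have to go, in `COCc1cccc([C:7]#[N+:5][S-:4])c1.[CH:9]#[CH:3]>>COCc1cccc(-[c:7]2[n:5][s:4][cH:3][cH:9]2)c1`?

As drawn, from left to right, this step is a 1,3-dipolar cycloaddition of a nitrile sulfide to an alkyne.

Two bonds are new on the product side: C7-C9 and S4-C3. No bond is gone outright. The two triple bonds of the left side, C7-N5 and C9-C3, stand on the right as bonds of a ring.

What are the two molecules on the left? One is the nitrile sulfide, a chain of C7, N5 and S4 with a triple bond from C7 to N5, a formal positive charge on N5 and a formal negative charge on S4. The other is acetylene, the smallest alkyne, made of C9 and C3.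

What sits at the reacting atoms? C7 carries a benzene ring, and that ring holds a methoxymethyl group meta to C7. S4 is bonded to N5 alone. C9 and C3 each carry one hydrogen.

What stands on the right? The product is a single molecule, an isothiazole: a five-membered ring of C7, N5, S4, C3 and C9, with no formal charge on any atom.

A reaction energy is the difference between the separate, relaxed molecules of the two sides; the geometries come from B3LYP-D3(BJ)/def2-SVP and stay the same at both levels; the energies are electronic, in the gas phase.

For this step the calculation gives a reaction energy of -82.3 kcal/mol at M06-2X/def2-TZVP and of -88.4 kcal/mol at ωB97M-V/def2-TZVP; that is a shift of -6.1 kcal/mol.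

In this class, with 396 steps counted, the median shift is -6.8 kcal/mol, with eight of ten between -7.8 kcal/mol and -5.9 kcal/mol; this step, one of those counted, lies inside that span.

For a further step in this class, the estimate of the reaction energy at ωB97M-V/def2-TZVP is the value at M06-2X/def2-TZVP less 6.8 kcal/mol, usually to within 1.0 kcal/mol (how far the span above reaches from its median); it is the shift's spread that the margin measures: how near either level comes to the true value is another matter.

For this step the rule yields -82.3 kcal/mol less 6.8 kcal/mol, that is -89.1 kcal/mol, where ωB97M-V/def2-TZVP gives -88.4 kcal/mol; 0.7 kcal/mol apart, inside the margin.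

How often such an estimate holds was counted on some computed cases of the class; for further cases it may hold less often.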